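`COC/[C:9]([C:2](C(F)(F)F)=[O:4])=[C:3](\C)[O:6][C:5](C)=O`

C9 carries a methoxymethyl group and has two further carbon neighbours, C2 and C3. C2 bears a trifluoromethyl group and C3 a methyl group. The reaction as drawn is `COC/[C:9]([C:2](C(F)(F)F)=[O:4])=[C:3](\C)[O:6][C:5](C)=O>>COC/[C:9](=[C:2](\C(F)(F)F)[O:4][C:5](C)=O)[C:3](C)=[O:6]`. As drawn, from left to right, this step is a 1,5-shift of an acyl group between the two oxygens of an enol ester of a 1,3-dicarbonyl compound.

In the starting molecule C2 is a ketone carbon: O4 is its carbonyl oxygen, and the trifluoromethyl group and C9 are its two other partners. C3 is joined to C9 by the one carbon-carbon double bond of the molecule, and its single bond to O6 makes it an enol carbon. O6 is the ester oxygen. It links C3 to C5, the carbonyl carbon of an acetyl group. So the three carbons C2, C9 and C3 form a chain with a ketone at one end and an enol ester at the other. The two sides of the arrow are isomers. The methoxymethyl group on C9 and the carbonyl oxygen of the acetyl group keep their bonds on both sides, and no hydrogen changes place.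

O4 and O6 are the two oxygens between which C5 changes partner. The O6-C5 bond breaks and O4-C5 is the new bond. C2-C9 rises to a double bond and O4-C2 drops to a single bond. C3-O6 rises to a double bond and C9-C3 drops to a single bond. In the product O4 bears the acetyl group, C2 is an enol carbon with the trifluoromethyl group on it, and C3 is a ketone carbon with its methyl group.

In this class one molecule passes through the saddle point; level, geometries and harmonic frequencies: B3LYP-D3(BJ)/def2-SVP, gas phase; both barriers count from the reactant at its lowest located minimum. The energy that vibrations keep at absolute zero, the zero-point energy, differs between starting point and saddle point: that difference is added. In electronic energy 12.9 kcal/mol, with zero-point energy 12.4 kcal/mol: this reaction's correction comes to -0.5 kcal/mol. Four in five of 213 counted reactions of the class show a correction from -0.9 kcal/mol to -0.3 kcal/mol, median -0.5 kcal/mol. A margin of 0.4 kcal/mol around the electronic barrier less 0.5 kcal/mol took in at least four in five of these reactions: keep it for a further reaction. 12.9 kcal/mol less 0.5 kcal/mol leaves 12.4 kcal/mol; computed: 12.4 kcal/mol; the gap, 0.0 kcal/mol, lies inside the margin.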